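Which groups sit on the atoms that react? The step as drawn is `C/[N:8]=[C:7](C)/[CH:5]=[C:9](/c1ccco1)[CH3:6]>>C[NH:8]/[C:7](C)=[CH:5]\[C:9](c1ccco1)=[CH2:6]`. On the left, N8 carries a methyl group and is doubly bonded to C7, which carries a second methyl group. C7 is joined through C5 to C9, and C9 carries the furan ring and the methyl carbon C6, which holds H6. On the right, N8 carries its methyl group and the former H6, and C6 has become a methylene end on C9. The furan ring is drawn alike on both sides.

Which bonds change in the drawing? H6-N8 forms and H6-C6 breaks. Between the two drawings, C7-N8 drops to a single bond, C5-C7 rises to a double bond, C9-C5 drops to a single bond and C6-C9 rises to a double bond. As drawn, from left to right, this step is a [1,5] sigmatropic shift of hydrogen from a methyl group, cis to the imine carbon and facing the lone pair of nitrogen, to the nitrogen of a 1-azadiene, giving a dienamine.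

Where was the geometry found? The saddle point and the minima on both sides were optimised at B3LYP-D3(BJ)/def2-SVP in the gas phase. Every other level named below is a single point on those geometries.

What does going to each of those levels do to the barrier? Here the level is B3LYP-D3(BJ)/def2-SVP in the gas phase, energies are told in electronic energy and a barrier is measured from the reactant at its lowest located minimum, save where something else is named. The order runs through one functional after another and one basis set after another. On the same basis set, with B3LYP-D3(BJ)/def2-SVP as the reference, B3LYP/def2-SVP//B3LYP-D3(BJ)/def2-SVP moves the barrier, counted from the reactant at its lowest located minimum, by no more than 0.4 kcal/mol, in electronic energy in the gas phase: the two values count as about the same. Next comes a change of basis set: with B3LYP-D3(BJ)/def2-SVP as the reference, B3LYP-D3(BJ)/6-31G(d)//B3LYP-D3(BJ)/def2-SVP gives a barrier, counted from the reactant at its lowest located minimum, that is 3.4 kcal/mol higher, in electronic energy in the gas phase. With both of these changes in one level, with B3LYP-D3(BJ)/def2-SVP as the reference, B3LYP/6-31G(d)//B3LYP-D3(BJ)/def2-SVP gives a barrier, counted from the reactant at its lowest located minimum, that is 3.9 kcal/mol higher, in electronic energy in the gas phase. For another functional on the same basis set, with B3LYP-D3(BJ)/def2-SVP as the reference, PBE0-D3(BJ)/def2-SVP//B3LYP-D3(BJ)/def2-SVP gives a barrier, counted from the reactant at its lowest located minimum, that is 1.9 kcal/mol lower, in electronic energy in the gas phase. Finally, with another functional and another basis set, with B3LYP-D3(BJ)/def2-SVP as the reference, ωB97X-D/def2-TZVP//B3LYP-D3(BJ)/def2-SVP gives a barrier, counted from the reactant at its lowest located minimum, that is 3.0 kcal/mol higher, in electronic energy in the gas phase.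

How high is the barrier itself at each level? The calculation starts from a barrier of 22.8 kcal/mol at B3LYP-D3(BJ)/def2-SVP in the gas phase, in electronic energy, above the reactant at its lowest located minimum. Next in the sequence stands a barrier of 23.2 kcal/mol at B3LYP/def2-SVP//B3LYP-D3(BJ)/def2-SVP in the gas phase, in electronic energy, above the reactant at its lowest located minimum. Then comes a barrier of 26.2 kcal/mol at B3LYP-D3(BJ)/6-31G(d)//B3LYP-D3(BJ)/def2-SVP in the gas phase, in electronic energy, above the reactant at its lowest located minimum. The fourth entry is a barrier of 26.7 kcal/mol at B3LYP/6-31G(d)//B3LYP-D3(BJ)/def2-SVP in the gas phase, in electronic energy, above the reactant at its lowest located minimum. The fifth is a barrier of 20.9 kcal/mol at PBE0-D3(BJ)/def2-SVP//B3LYP-D3(BJ)/def2-SVP in the gas phase, in electronic energy, above the reactant at its lowest located minimum. The sequence closes with a barrier of 25.8 kcal/mol at ωB97X-D/def2-TZVP//B3LYP-D3(BJ)/def2-SVP in the gas phase, in electronic energy, above the reactant at its lowest located minimum.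

What separates the two ends of the step, taken through the levels in that order? The sequence opens with a reaction energy of 2.6 kcal/mol at B3LYP-D3(BJ)/def2-SVP in the gas phase, in electronic energy, between the reactant and the product, each at its lowest located minimum. Next stand a reaction energy of 3.1 kcal/mol at B3LYP/def2-SVP//B3LYP-D3(BJ)/def2-SVP in the gas phase, in electronic energy, between the reactant and the product, each at its lowest located minimum and a reaction energy of 6.2 kcal/mol at B3LYP-D3(BJ)/6-31G(d)//B3LYP-D3(BJ)/def2-SVP in the gas phase, in electronic energy, between the reactant and the product, each at its lowest located minimum. Then come a reaction energy of 6.7 kcal/mol at B3LYP/6-31G(d)//B3LYP-D3(BJ)/def2-SVP in the gas phase, in electronic energy, between the reactant and the product, each at its lowest located minimum and a reaction energy of 2.0 kcal/mol at PBE0-D3(BJ)/def2-SVP//B3LYP-D3(BJ)/def2-SVP in the gas phase, in electronic energy, between the reactant and the product, each at its lowest located minimum. The sequence ends with a reaction energy of 2.0 kcal/mol at ωB97X-D/def2-TZVP//B3LYP-D3(BJ)/def2-SVP in the gas phase, in electronic energy, between the reactant and the product, each at its lowest located minimum.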